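The forecaster could see the two drawn reactants, the drawn product, the list of bonds that change and the conditions of the calculation; no energy, length or bond order was available to it. Partner A is `[H]/[N:9]=[C:6](/CO)[CH:8](C)[CH3:3]`, which bears C3, C6, C8 and N9, and partner B is `[OH2:4]`, which bears O4 and H4. Read off the structures, three bonds form and two break in the same step. The methyl carbon C3 leaves C8, so C8-C3 breaks, and it attaches to the imine carbon, so C6-C3 forms. The oxygen of partner B takes the vacated place, where C8-O4 forms. The bond O4-H4 breaks and N9-H4 forms, which turns the imine nitrogen into an amine nitrogen. The double bond C6-N9 drops to a single bond. The product is `CC(O)C(C)(N)CO`.

The forecaster reasoned that nothing is charged or catalysed and that the medium would give the polarised transition structure no support. It reasoned that a methyl shift onto a carbon-nitrogen double bond should be costly, since the pi bond was thought to be strong and since the methyl group would have no lone pair or pi system to support a bridged geometry. The forecaster thought that the proton transfer would add the cost of a small relay ring. The forecaster judged that the extra methyl group on C8 might help slightly by supporting positive character there. The forecaster concluded that the barrier should be very high. For the geometry the forecaster pictured a methyl group bridging the two carbons roughly symmetrically, and it reasoned that the forming carbon-carbon bond should still be stretched accordingly. The proton was expected to be advanced in its transfer to nitrogen but not yet delivered. The forecaster argued that with five bonds changing and no strong driving force the transition state should lie midway between the two ends.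

In the optimised saddle point the reacting atoms form a ring of six atoms, and the structure has a single imaginary frequency of 522i cm-1. The migrating methyl group comes out with C6-C3 measuring 1.72 Å at the transition state, against C6-C3 measuring 1.53 Å at the product end of the path. The blind forecast of 2.05 Å for C6-C3 at the transition state was 0.33 Å too long. The bond it is leaving appears as C8-C3 measuring 2.16 Å. The bridge is thus less symmetrical than the forecaster pictured, with the methyl group closer to C6 than to C8. On the side of partner B, the proton is found with N9-H4 measuring 1.90 Å and O4-H4 measuring 1.00 Å. For this contact to nitrogen, the forecast of 1.30 Å for N9-H4 was 0.60 Å too short.

Now the energy, for which energies are given in electronic energy at ωB97M-V/def2-TZVP//B3LYP-D3(BJ)/def2-SVP in the gas phase, unless something else is named, and a barrier is counted from the separated molecules. The climb to the saddle point amounts to a 77.9 kcal/mol barrier in electronic energy above the separated molecules at ωB97M-V/def2-TZVP//B3LYP-D3(BJ)/def2-SVP in the gas phase. The blind forecast of 60.0 kcal/mol for the barrier in electronic energy above the separated molecules at ωB97M-V/def2-TZVP//B3LYP-D3(BJ)/def2-SVP in the gas phase was 17.9 kcal/mol too low.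

How far have the bonds come at that point? Here charges are IAO charges and bond orders are Wiberg bond orders in the IAO basis, at B3LYP-D3(BJ)/def2-SVP. Within partner A, C8-C3 stands at 72% of its change in bond order at the transition state and C6-C3 stands at 64% of its change in bond order. For the bonds involving partner B, C8-O4 stands at 20% of its change in bond order, O4-H4 stands at 15% of its change in bond order and N9-H4 stands at 13% of its change in bond order. Over all five, on average the several forming and breaking bonds stand at 37% of their change in bond order. On the position of the saddle point along the path, the blind forecast that the transition state would be central does not hold: the transition state is early.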